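The case at hand is `COC(=O)[N:4]=[N+:6]=[N-:3].COC(OC)[C:8]#[C:7]C>>COC(=O)[n:4]1[n:6][n:3][c:7](C)[c:8]1C(OC)OC`. The groups on the reacting atoms can be read off this drawing. In the azide, N4 carries the methoxycarbonyl group and N6 holds the formal positive charge, while the terminal N3 holds the formal negative one. In the alkyne, C7 bears a methyl group and C8 bears a dimethoxymethyl group. Two bonds form, N4-C8 and N3-C7, and the product as drawn holds a five-membered ring of N4, N6, N3, C7 and C8, with the methoxycarbonyl group on N4 standing next to the dimethoxymethyl group on C8. As drawn, from left to right, this step is a 1,3-dipolar cycloaddition of an azide to an alkyne.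

The saddle point and the minima on both sides were optimised at B3LYP-D3(BJ)/def2-SVP, and every other level in this discussion is a single point on those geometries. How high is the barrier at the geometry's own level, what does each single point give for this saddle point, and how far do those values lie from the first? The setting, unless another is named: electronic energy, B3LYP-D3(BJ)/def2-SVP, the gas phase, with a barrier measured from the separated molecules. The starting figure for this step is a barrier of 12.4 kcal/mol in electronic energy above the separated molecules at B3LYP-D3(BJ)/def2-SVP in the gas phase. The first single point returns a barrier of 11.7 kcal/mol in electronic energy above the separated molecules at B3LYP-D3(BJ)/6-31G(d)//B3LYP-D3(BJ)/def2-SVP in the gas phase. The second comes to a barrier of 13.2 kcal/mol in electronic energy above the separated molecules at PBE0-D3(BJ)/def2-SVP//B3LYP-D3(BJ)/def2-SVP in the gas phase. The calculation next arrives at a barrier of 20.1 kcal/mol in electronic energy above the separated molecules at ωB97M-V/def2-TZVP//B3LYP-D3(BJ)/def2-SVP in the gas phase. The final single point yields a barrier of 23.3 kcal/mol in electronic energy above the separated molecules at ωB97X-D/def2-TZVP//B3LYP-D3(BJ)/def2-SVP in the gas phase.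

Now the reaction energies. The geometry's own level returns a reaction energy that comes to -67.5 kcal/mol in electronic energy between the separate, relaxed molecules of the two sides at B3LYP-D3(BJ)/def2-SVP in the gas phase. The first two single points give a reaction energy that comes to -68.2 kcal/mol in electronic energy between the separate, relaxed molecules of the two sides at B3LYP-D3(BJ)/6-31G(d)//B3LYP-D3(BJ)/def2-SVP in the gas phase and a reaction energy that comes to -75.8 kcal/mol in electronic energy between the separate, relaxed molecules of the two sides at PBE0-D3(BJ)/def2-SVP//B3LYP-D3(BJ)/def2-SVP in the gas phase. The remaining two give a reaction energy that comes to -66.1 kcal/mol in electronic energy between the separate, relaxed molecules of the two sides at ωB97M-V/def2-TZVP//B3LYP-D3(BJ)/def2-SVP in the gas phase and a reaction energy that comes to -64.1 kcal/mol in electronic energy between the separate, relaxed molecules of the two sides at ωB97X-D/def2-TZVP//B3LYP-D3(BJ)/def2-SVP in the gas phase.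

What separates each barrier from the value at the geometry's own level? The levels are taken here in the order used above. Set against B3LYP-D3(BJ)/def2-SVP, B3LYP-D3(BJ)/6-31G(d)//B3LYP-D3(BJ)/def2-SVP moves the barrier, counted from the separated molecules, by 0.7 kcal/mol: the two values count as about the same; both barriers are in electronic energy in the gas phase. The next single point shares its basis set with the geometry's own level: set against B3LYP-D3(BJ)/def2-SVP, PBE0-D3(BJ)/def2-SVP//B3LYP-D3(BJ)/def2-SVP moves the barrier, counted from the separated molecules, by 0.8 kcal/mol: the two values count as about the same; both barriers are in electronic energy in the gas phase. The last two single points share one basis set. Set against B3LYP-D3(BJ)/def2-SVP, ωB97M-V/def2-TZVP//B3LYP-D3(BJ)/def2-SVP raises the barrier, counted from the separated molecules, by 7.7 kcal/mol; both barriers are in electronic energy in the gas phase. Beside it stands the final case: set against B3LYP-D3(BJ)/def2-SVP, ωB97X-D/def2-TZVP//B3LYP-D3(BJ)/def2-SVP raises the barrier, counted from the separated molecules, by 10.9 kcal/mol; both barriers are in electronic energy in the gas phase.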